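`C[O:1][C:4](C)(C)[CH:5](N)[CH2:6]C`

C4 carries O1 of a methoxy group and two methyl groups. Its neighbour C5 carries an amino group, a hydrogen and C6, the methylene carbon of an ethyl group. As drawn, the step is `C[O:1][C:4](C)(C)[CH:5](N)[CH2:6]C>>C[O:1][CH:5](N)[C:4](C)(C)[CH2:6]C`.

Which bonds must change? C4-O1 and C5-C6 break; C4-C6 and C5-O1 form. The methoxy group and the ethyl group trade places between C4 and C5. The reacting atoms form a ring of four atoms at the transition state.

What should such an exchange cost, and how should it run? The forecaster reasoned that each migrating group would bridge C4 and C5 at some point. It expected these three-centre arrangements to be poorly bound. It reasoned that two strong sigma bonds would be partly broken at the same time, and it expected a costly step. The forecaster argued that oxygen would be a better bridging atom than a saturated carbon because its lone pair could reach across to C5. It expected C4-O1 to stretch and C5-O1 to form in part while C6 was still largely attached to C5. C6 should then slide from C5 to C4. The forecaster thought the amino group on C5 would stabilise the charge developing there in that phase. It pictured a central transition state on a path with two distinct phases, one for the oxygen and one for the ethyl group.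

Now the path itself. What follows is electronic energy at B3LYP-D3(BJ)/def2-SVP in the gas phase wherever nothing else is named, with each barrier counted from the minimum at the reactant end of the path. By bond order is meant the Wiberg bond order in the IAO basis.

What has become of the two bonds that must break? Look at C4-O1 and C5-C6: at 24% of the stretch of the path in which the bonds change the electronic energy at B3LYP-D3(BJ)/def2-SVP in the gas phase is 68.8 kcal/mol above the minimum at the reactant end of the path, with C4-C6 at 2.34 Å (bond order 0.09), C5-O1 at 2.46 Å (0.02), C5-C6 at 1.96 Å (0.68), C4-O1 at 1.99 Å (0.54).

Where does the transition state lie? The transition state comes at 43% of the stretch of the path in which the bonds change. The blind forecast that the transition state would be central holds: judged by how far the bond changes have come at the transition state, 48% on average (under 40% early, over 60% late), the transition state is central; the per cent of the stretch says where it lies on the way, which is another measure.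

How high is the barrier? The calculation gives a barrier in electronic energy above the minimum at the reactant end of the path at ωB97M-V/def2-TZVP//B3LYP-D3(BJ)/def2-SVP in the gas phase that comes to 91.1 kcal/mol. The path itself has a barrier in electronic energy above the minimum at the reactant end of the path at B3LYP-D3(BJ)/def2-SVP in the gas phase that comes to 84.5 kcal/mol. The blind forecast of 58.0 kcal/mol for the barrier in electronic energy above the minimum at the reactant end of the path at B3LYP-D3(BJ)/def2-SVP in the gas phase was 26.5 kcal/mol too low.

Do the bonds change together or one after the other? Along the path C5-O1 lags behind C4-O1. C4-O1 is half changed at 28% of the stretch of the path in which the bonds change, and C5-O1 is half changed at 71% of that stretch. The shape of the path: the blind forecast that the path would run in two stages does not hold: along the path the bonds change in one stage. On the timing of the two new bonds, the forecast that C5-O1 would change before C4-C6 along the path has the numbers leaning against it: they put C4-C6 ahead, though not by enough on every measure for a firm call.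

What remains of the exchange further on? The bonds to read now are C4-C6 and C5-O1: at 97% of the stretch of the path in which the bonds change the electronic energy at B3LYP-D3(BJ)/def2-SVP in the gas phase is 16.1 kcal/mol above the minimum at the reactant end of the path, with C4-C6 at 1.59 Å (bond order 0.97), C5-O1 at 1.77 Å (0.69), C5-C6 at 2.53 Å (0.01), C4-O1 at 2.54 Å (0.01). The point at 97% of that stretch is not the path's end: its energy stands 18.6 kcal/mol above the minimum at the product end of the path. The step comes out with a reaction energy of -2.5 kcal/mol in electronic energy between the minima at the two ends of the path at B3LYP-D3(BJ)/def2-SVP in the gas phase.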